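In `CC[CH:1]=[C:7]=O.C1C[CH:6]=[CH:3]1>>CC[C@@H:1]1[C:7](=O)[C@H:3]2CC[C@@H:6]12` the bonds to make are C1-C6 and C7-C3, and no bond breaks outright: C1-C7 drops to a single bond, and C3-C6 drops to a single bond. As drawn, from left to right, this step is a [2+2] cycloaddition of a ketene with an alkene to a cyclobutanone. The ketene is `CC[CH:1]=[C:7]=O`, ethylketene. Its run of two adjacent double bonds goes from C1 through C7 to the oxygen, so C7 carries just two neighbours, C1 and that oxygen. C1 carries one hydrogen and an ethyl group, and that ethyl group is the one substituent on the ketene. The alkene is `C1C[CH:6]=[CH:3]1`, cyclobutene, a four-membered ring of carbons. Its double bond is C3-C6. Each of these two carbons carries one hydrogen and one ring methylene, and the two methylenes are bonded to each other to close the ring. The alkene has no substituent beyond the ring itself. Pairing the atoms off, the ethyl-bearing end of the ketene goes to C6, and the oxygen-bearing end goes to C3. The carbon-oxygen double bond at C7 is drawn on both sides of the arrow and takes no part in the bond changes. What is new in the product is a second four-membered ring, made up of C1, C7, C3 and C6. This is the cyclobutanone, with its carbonyl at C7, and it shares the C3-C6 edge with the old ring. C1 now bears the ethyl group, one hydrogen, C7 and C6. The product is drawn with three stereocentres, at C1, C3 and C6. Both barriers are electronic energies in the gas phase, counted from the separated molecules, on geometries from B3LYP-D3(BJ)/def2-SVP. The barrier of this step: 25.9 kcal/mol at B3LYP/def2-SVP; 19.8 kcal/mol at B3LYP-D3(BJ)/def2-SVP; the move, -6.1 kcal/mol. That move has a median of -6.1 kcal/mol in its class (86 steps computed alike) and runs from -7.0 kcal/mol to -5.3 kcal/mol in eight of ten: this step lies inside that span. A next step of this class computed alike: its barrier at B3LYP/def2-SVP plus the class's median, give or take 0.9 kcal/mol, is what to expect at B3LYP-D3(BJ)/def2-SVP: it held in eight of ten or more of these steps. On this step itself 25.9 kcal/mol with the median added gives 19.8 kcal/mol, 0.0 kcal/mol from the 19.8 kcal/mol at B3LYP-D3(BJ)/def2-SVP: within that allowance.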